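Start from the drawn reaction: `FC(F)(F)O[C@@H:4]([CH:7]=[CH2:9])[O:5][C:1]#[N:8]>>FC(F)(F)O/[CH:4]=[CH:7]/[CH2:9][N:8]=[C:1]=[O:5]`. On the left, C4 is the single stereocentre, and besides its hydrogen it carries three groups: a trifluoromethoxy group, a vinyl group attached through C7, and the oxygen O5 of a cyanate unit. O5 is joined to C1, and C1 is triply bonded to the terminal nitrogen N8. C7 is doubly bonded to the methylene end C9. Read along the connections, the chain runs N8, C1, O5, C4, C7, C9: six atoms in a row, with a carbon-nitrogen triple bond at one end and a carbon-carbon double bond at the other. Every atom is neutral as drawn, on both sides.

Now the right side, atom by atom. The cyanate unit has swapped both its point of attachment and its partner: on the left it is held through O5 at C4, on the right through N8 at C9. So N8-C9 forms and O5-C4 breaks. O5 ends up as the terminal oxygen of an isocyanate group, so C1-O5 rises to a double bond, and N8-C1 drops to a double bond. In the allyl part, C4-C7 rises to a double bond and C7-C9 drops to a single bond. That makes one bond formed, one broken and four changing order. No hydrogen moves, and the bonds inside the trifluoromethoxy group stay as they are. That group remains on C4, which stops being a stereocentre and is now part of an alkene drawn trans, with the oxygen on C4 and the methylene C9 on opposite sides. C9 ends up as a methylene between C7 and the isocyanate nitrogen. At the saddle point the reacting atoms form a ring of six atoms, the same six as in the chain above.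

What does this shift of the cyanate unit cost?

No structure was relaxed in a solvent: each number there rests on single points at the gas-phase geometries and is set against the gas phase; energies are electronic, at B3LYP-D3(BJ)/def2-SVP, the barrier counted from the minimum at the reactant end of the path; 0.5 kcal/mol or less counts as about the same. For this rearrangement the calculation gives a barrier of 12.3 kcal/mol in the gas phase. Acetonitrile lowers the barrier by 2.3 kcal/mol in the conductor-like model and lowers it by 2.6 kcal/mol in SMD. Toluene lowers the barrier by 1.1 kcal/mol in the conductor-like model and lowers it by 1.5 kcal/mol in SMD. In the conductor-like model the barrier comes out 1.2 kcal/mol lower in acetonitrile than in toluene. By charge is meant the IAO charge. The labelled atoms are N8, C1 and O5 of the cyanate unit and C4, C7 and C9 of the allyl part: N8-C9 forms, O5-C4 breaks, and C1-O5, C4-C7, N8-C1 and C7-C9 change their bond order. Signs aside, the labelled atoms bear 0.15 e more charge at the transition state than at the reactant end of the path. Of every 100 steps computed alike whose labelled atoms bear over 0.10 e more charge, signs aside, at the transition state, acetonitrile in the conductor-like model lowers the barrier in 64, leaves it about the same in 20 and raises it in 16: this step is one of the 64 with the lower barrier; in SMD acetonitrile lowers this step's barrier.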